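Question: between the two sides of the step drawn here, which bonds are new, which are gone, and what sits at the reacting atoms? In `Br[C:5]#[N+:4][O-:6].C[C:3](C)=[CH:1]C=O>>C[C:3]1(C)[C:5](Br)=[N:4][O:6][C@H:1]1C=O`, a bromine atom sits on C5, two methyl groups sit on C3, and an aldehyde group sits on C1. As drawn, from left to right, this step is a 1,3-dipolar cycloaddition of a nitrile oxide to an alkene. The left side holds two separate molecules. The first, `[O-:6][N+:4]#[C:5]Br`, is the nitrile oxide: a chain of C5, N4 and O6 with a triple bond between C5 and N4, a formal positive charge on N4 and a formal negative charge on O6. The second, `C[C:3](C)=[CH:1]C=O`, is an unsaturated aldehyde whose alkene is the C3-C1 double bond; C1 carries one hydrogen and C3 carries none. The right side holds one molecule, `C[C:3]1(C)[C:5](Br)=[N:4][O:6][C@H:1]1C=O`, with a five-membered ring of C3, C5, N4, O6 and C1. Two bonds form: C5-C3 joins the carbon of the nitrile oxide to the alkene carbon with the two methyl groups, and O6-C1 joins its oxygen to the alkene carbon with the aldehyde group. C5-N4 drops to a double bond, and C3-C1 drops to a single bond. No drawn bond breaks outright. The formal charges on N4 and O6 are gone from the product. C1 is a stereocentre there, drawn as one configuration. Geometries, harmonic frequencies and energies are all computed at B3LYP-D3(BJ)/def2-SVP in the gas phase; both reaction energies are taken between the separate, relaxed molecules of the two sides, the reactant side's energy being taken off the product side's; throughout this class two molecules become one. This step's reaction energy is -43.3 kcal/mol in electronic energy and -40.0 kcal/mol with zero-point energy: a correction of +3.3 kcal/mol. Joining two molecules into one turns part of their free motion into vibrations; each vibration holds zero-point energy even at absolute zero, and the product side carries more of that energy. For the 22,029 computed steps of whatever class in which two molecules become one, the largest with 28 non-hydrogen atoms, the correction has a median of +4.5 kcal/mol, and four in five lie between +3.4 kcal/mol and +5.6 kcal/mol; so a step of no known class is estimated by its electronic reaction energy plus 4.5 kcal/mol, with 1.1 kcal/mol as the margin. That count is mostly of cycloadditions, though, and a whole class of any kind can lie outside its margin. Counting this class alone, 1,539 steps give a median correction of +3.8 kcal/mol, four in five between +3.0 kcal/mol and +4.6 kcal/mol; the step told here stands inside that range. With the class known, add 3.8 kcal/mol to a further step's electronic reaction energy to get the one with zero-point energy, with a margin of 0.8 kcal/mol (how far that range reaches from its median); the two margins come from how far the corrections scatter; the error of the level itself is in neither. This step by the coarser rule: -38.8 kcal/mol, against -40.0 kcal/mol from the calculation, a gap of 1.2 kcal/mol, outside that rule's margin of 1.1 kcal/mol. By the class's rule the estimate is -43.3 kcal/mol plus 3.8 kcal/mol, or -39.5 kcal/mol: a gap of 0.5 kcal/mol to the computed -40.0 kcal/mol, inside that rule's margin of 0.8 kcal/mol; on this step the class's rule is the closer of the two. With the geometries unchanged, a better level, ωB97M-V/def2-TZVP, gives this step an electronic reaction energy of -53.5 kcal/mol.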